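My step: `COc1cn(C)[c:2]([N:3]=[N+:8]=[N-:1])[n:9]1>>COc1cn(C)[c:2]2[n:3][n:8][n:1][n:9]12`. N9-N1 has to be made, and that is the one new bond. Nothing has to be broken. C2-N3, N3-N8 and N8-N1 stay as bonds, each with a changed order. N9 is a ring nitrogen bonded to C2, and C2 carries the chain N3, N8, N1. The chain ends at N1, so joining N1 to N9 closes a new ring through C2, N3 and N8. The formal charges stand on N8, plus, and on N1, minus; the product as drawn has none. As drawn, from left to right, this step is an azide-tetrazole ring closure.

Now my questions. How high is the saddle point? What becomes of that number as I move from one kind of energy to the next? From which minimum do I count? Where does the step end, in energy?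

I fix my terms now: what follows is electronic energy at ωB97M-V/def2-TZVP on geometries from B3LYP-D3(BJ)/def2-SVP in the gas phase wherever nothing else is named, with each barrier counted from the reactant at its lowest located minimum. The climb to the saddle point comes out as a barrier of 25.4 kcal/mol in electronic energy above the reactant at its lowest located minimum at ωB97M-V/def2-TZVP//B3LYP-D3(BJ)/def2-SVP in the gas phase.

My next entry is a barrier of 24.9 kcal/mol in electronic energy with zero-point energy above the reactant at its lowest located minimum at ωB97M-V/def2-TZVP//B3LYP-D3(BJ)/def2-SVP in the gas phase. Going from electronic energy to enthalpy at B3LYP-D3(BJ)/def2-SVP in the gas phase lowers the barrier, counted from the reactant at its lowest located minimum, by 1.1 kcal/mol. On the main energies I write down a barrier of 24.3 kcal/mol in enthalpy above the reactant at its lowest located minimum at ωB97M-V/def2-TZVP//B3LYP-D3(BJ)/def2-SVP in the gas phase.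

The next kind is the one that enters the rate of a step: the reversible work, at fixed temperature and pressure, that takes the reactant up to the saddle point. With the harmonic treatment I get a barrier of 25.5 kcal/mol in free energy (harmonic, 1 atm) above the reactant at its lowest located minimum at ωB97M-V/def2-TZVP//B3LYP-D3(BJ)/def2-SVP in the gas phase. I treat the low modes after Grimme, and I have a barrier of 25.5 kcal/mol in free energy (low modes after Grimme, 1 atm) above the reactant at its lowest located minimum at ωB97M-V/def2-TZVP//B3LYP-D3(BJ)/def2-SVP in the gas phase. I turn to the standard state. The harmonic treatment now gives a barrier of 25.5 kcal/mol in free energy (harmonic, 1 M) above the reactant at its lowest located minimum at ωB97M-V/def2-TZVP//B3LYP-D3(BJ)/def2-SVP in the gas phase. The Grimme treatment gives a barrier of 25.5 kcal/mol in free energy (low modes after Grimme, 1 M) above the reactant at its lowest located minimum at ωB97M-V/def2-TZVP//B3LYP-D3(BJ)/def2-SVP in the gas phase.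

Next, the starting point. This is one molecule, so there are no partners to separate. One more starting point remains. Counting from it, I write a barrier of 25.4 kcal/mol in electronic energy above the minimum at the reactant end of the path at ωB97M-V/def2-TZVP//B3LYP-D3(BJ)/def2-SVP in the gas phase.

Now the end of the step. I get a reaction energy of 9.4 kcal/mol in electronic energy between the minima at the two ends of the path at ωB97M-V/def2-TZVP//B3LYP-D3(BJ)/def2-SVP in the gas phase. I also get a reaction energy of 15.4 kcal/mol in electronic energy between the minima at the two ends of the path at B3LYP-D3(BJ)/def2-SVP in the gas phase.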